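The first thought on seeing `n1cc2ccc[n:8]c2n1-c1nc(ncc1)Nc1cccc(S(N)(=O)=O)c1.C[CH2:7][Br:6]>>NS(=O)(c1cc(Nc2nccc(-n3c4[n+:8]([CH2:7]C)cccc4cn3)n2)ccc1)=O.[Br-:6]` goes to charge: two neutral molecules stand on the left, a cation and a bromide anion on the right. The change drawn is an SN2 attack on an alkyl halide by a pyridine-type ring nitrogen. N8 belongs to a six-membered ring fused to a five-membered ring with two nitrogens. A pyrimidine stands on the five-membered ring's nitrogen that is bonded to the fusion carbon, and that fusion carbon is also bonded to N8. The pyrimidine carries, through an amino link, a benzene ring with a sulfonamide group. C7 is the methylene carbon of the bromoethane, joined to Br6 and to a methyl group. N8-C7 forms and C7-Br6 breaks.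

The forecaster reasoned that separating these charges would cost a great deal. It expected N8 to be a poor nucleophile because the fused pyrazole and the pyrimidine should draw density away from it. The forecaster argued that the pyrimidine would also hamper the approach to N8, and that the methyl group on C7 would make the attack harder than at a methyl halide. It thought that the large ring system could spread some of the positive charge, and that the departing bromide could find some comfort near the ring hydrogens. The forecaster assumed that bringing two molecules together would add a further cost in free energy. For the geometry, the forecaster reasoned that the lack of charge stabilisation would demand heavy stretching of C7-Br6. The forming N8-C7 bond was expected to stay noticeably longer than in the product, because the pyrimidine next to N8 should keep it from becoming any shorter.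

Both energies and geometries are those of a neural network potential, OrbMol v2. The scale is gas-phase free energy (298 K, 1 atm, low modes treated after Grimme), from the separated molecules, unless noted. How high, then, is the climb? The calculation gives this step a barrier of 36.6 kcal/mol. The blind forecast of 40.0 kcal/mol for the barrier was 3.4 kcal/mol too high. The path was followed from one starting conformer.

Now the two bonds, where bond orders (Wiberg) and charges were taken from GFN2-xTB. The breaking bond comes up for inspection here. The reactant has C7-Br6 at 1.96 Å at the reactant end. The saddle point shows C7-Br6 at 2.60 Å at the saddle point, with C7-Br6 with a bond order of 0.49. The forecast of 2.52 Å for C7-Br6 ended up 0.08 Å too short.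

The forming bond is the remaining question. The product has N8-C7 measuring 1.50 Å at the end of the path. The optimised saddle point has N8-C7 measuring 2.02 Å at the transition state, with N8-C7 with a bond order of 0.35. The guess of 2.00 Å for N8-C7 lay 0.02 Å too short. The potential was fitted to ωB97M-V with def2-TZVPD.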